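Question: following this step along its path, where does the transition state lie, and how high is the barrier?

At the reactant end of the path the molecule is `Cc1cccc([C:3](=[O:4])[CH2:9][SiH:7](C)C)c1`. Si7 carries two methyl groups and one hydrogen, and its fourth bond goes to the methylene carbon C9. C9 is bonded to the carbonyl carbon C3, and C3 holds O4 by a double bond. C3 also bears the benzene ring, whose methyl group stands meta to it. Si7 and O4 share no bond here: the chain between them runs through C9 and C3.

The other side of the step is `Cc1cccc([C:3]([O:4][SiH:7](C)C)=[CH2:9])c1`. There Si7 is bonded to O4, O4 is joined to C3 by a single bond, and C9 is a terminal methylene carbon double-bonded to C3. Silicon still has four bonds, with its two methyl groups and its hydrogen in place. The benzene ring is drawn alike on both sides. Both sides hold the same atoms, and neither carries a formal charge.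

As drawn, from left to right, this step is a 1,3-shift of a silyl group from carbon to oxygen.

Read from the two drawings, Si7-O4 forms and Si7-C9 breaks. In the same step C9-C3 rises to a double bond and C3-O4 drops to a single bond. Silicon thus exchanges a carbon partner for an oxygen partner, while C3 and C9 stay bonded to each other.

For energies and bond orders the answer turns to the calculation. Barriers are counted from the minimum at the reactant end of the path; unless something else is named they are given in electronic energy, in the gas phase, at B3LYP-D3(BJ)/def2-SVP. The bond orders are of Wiberg's kind, in the IAO basis.

Start with the contacts of Si7 to O4 and to C9: at 3% of the stretch of the path in which the bonds change the electronic energy at B3LYP-D3(BJ)/def2-SVP in the gas phase is 9.9 kcal/mol above the minimum at the reactant end of the path, with Si7-O4 at 2.56 Å (bond order 0.06), Si7-C9 at 1.93 Å (0.82).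

Where does the transition state lie? The transition state comes at 62% of the stretch of the path in which the bonds change.

The same two contacts of Si7 are the ones to read there: at 62% of the stretch of the path in which the bonds change the electronic energy at B3LYP-D3(BJ)/def2-SVP in the gas phase is 30.7 kcal/mol above the minimum at the reactant end of the path, with Si7-O4 at 1.96 Å (bond order 0.43), Si7-C9 at 2.25 Å (0.40).

The point at 62% of that stretch is not the path's end: its energy stands 37.7 kcal/mol above the minimum at the product end of the path. The step comes out with a -7.0 kcal/mol reaction energy in electronic energy between the minima at the two ends of the path at B3LYP-D3(BJ)/def2-SVP in the gas phase.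

How high is the barrier of the step? The step has a 30.7 kcal/mol barrier in electronic energy above the minimum at the reactant end of the path at B3LYP-D3(BJ)/def2-SVP in the gas phase. Beside it stands a 27.1 kcal/mol barrier in electronic energy above the minimum at the reactant end of the path at ωB97M-V/def2-TZVP//B3LYP-D3(BJ)/def2-SVP in the gas phase.

How far have the bond changes come at the transition state? Judged by how far the bond changes have come at the transition state, 55% on average (under 40% early, over 60% late), the transition state is central; the per cent of the stretch says where it lies on the way, which is another measure. Along the path the bonds change in one stage.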